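The bonds to make in `CC(=O)[C:9]#[N+:6][S-:4].C1C[C:5](=[O:7])CCO1>>CC(=O)[C:9]1=[N:6][S:4][O:7][C:5]12CCOCC2` are C9-C5 and S4-O7. As drawn, from left to right, this step is a 1,3-dipolar cycloaddition of a nitrile sulfide to a carbonyl group. This way round is one of two ways in which these two partners could add; calculation alone does not settle which way such partners take in an experiment. The nitrile sulfide `CC(=O)[C:9]#[N+:6][S-:4]` is an open chain: an acetyl group on C9, then C9 triple-bonded to N6, then S4 at the end. As drawn, N6 carries the formal plus charge and S4 the formal minus charge. The other partner, `[O:7]=[C:5]1CCOCC1`, is a six-membered ring ketone. Its carbonyl carbon C5 is double-bonded to O7 and has a ring methylene group on each side, and two methylene groups on either side separate C5 from the ring oxygen. The carbon end of the nitrile sulfide, C9, bonds to C5, and the sulfur end, S4, bonds to O7. C5-O7 drops to a single bond, and C9-N6 drops to a double bond. In the product, `CC(=O)[C:9]1=[N:6][S:4][O:7][C:5]12CCOCC2`, a five-membered ring runs through C9, N6, S4, O7 and C5. C5 is a spiro centre, shared by that ring and the six-membered ring of the ketone. C9 keeps its place beside the acetyl carbonyl carbon as a ring atom. Neither N6 nor S4 carries a formal charge in the product. A barrier is counted from the separated molecules; barriers are told in electronic energy, at B3LYP-D3(BJ)/def2-SVP; the structures are the gas-phase ones throughout, and a solvent model is laid on them in single-point calculations. This step's barrier stands at 13.8 kcal/mol in the gas phase and at 15.5 kcal/mol in a conductor-like polarizable continuum model of toluene; the shift with the change of medium is +1.7 kcal/mol. Taking the 52 counted steps of the class together, a median shift of +1.9 kcal/mol is found, and a span of +1.2 kcal/mol to +2.7 kcal/mol for eight of ten; this step does not belong to those counted and lies within that span; most steps that come with a remark of their own, like the one given above, were kept out of such counts. With a further step of the class in view, its barrier in the gas phase plus 1.9 kcal/mol stands for the one in the conductor-like model of toluene; the margin that goes with the estimate is 0.8 kcal/mol, the span's greatest distance from the median; what the margin covers is the shift's spread among the counted steps, not a model's error. This step's barrier by the rule is 13.8 kcal/mol plus 1.9 kcal/mol, which is 15.7 kcal/mol; in the conductor-like model of toluene the calculation finds 15.5 kcal/mol, and that leaves 0.2 kcal/mol, inside the margin; the barrier in the gas phase, left as it is, lies 1.7 kcal/mol from the value computed in the conductor-like model of toluene.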